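What barrier and what transition state belong to the step `CCC(=O)[C:2]1=[CH:5][C@H:6](C)[O:7][C:9](=O)[CH2:3]1>>CCC(=O)[C:2](/[CH:5]=[CH:6]\C)=[CH2:3].O=[C:9]=[O:7]`?

The forecaster reasoned from these structures that the ring should split in one concerted event into a diene and carbon dioxide. As drawn, from left to right, this step is a retro-hetero-Diels-Alder loss of carbon dioxide from a 3,6-dihydro-2-pyranone to a diene.

The reactant holds a six-membered ring. Going round it from C2, the atoms are C5, C6, O7, C9 and C3. C2 carries the propanoyl group, C6 carries the methyl group and one hydrogen, C3 is a methylene carbon, and C9 is the carbonyl carbon. C3-C9 breaks, and so does C6-O7. C2-C5 drops to a single bond, while C3-C2 and C5-C6 each rise to a double bond. O7-C9 rises to a double bond in the carbon dioxide, which takes C9, O7 and the carbonyl oxygen on C9. The chain of C3, C2, C5 and C6 becomes the diene, with the propanoyl group still on C2.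

The forecaster thought that the methyl group on C6 would stabilise positive character at that carbon. It reasoned that the propanoyl group on C2 would slow the buildup of positive character at C3. The forecaster expected C3-C9 to stand longer than C6-O7 at the saddle point. It expected both bonds to be partway broken there, with a central transition state. The forecaster reasoned that breaking two sigma bonds at once would cost a good deal of energy. It expected the methyl group on C6 to ease that barrier a little.

Now the calculation, beginning with the geometry of the two breaking bonds. Take the carbon-carbon bond first. The optimised structures have C3-C9 measuring 1.52 Å at the reactant end of the path, then C3-C9 measuring 1.75 Å at the transition state. The forecast of 2.25 Å for C3-C9 is 0.50 Å longer than the calculated value.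

For the carbon-oxygen bond the same two structures have C6-O7 measuring 1.44 Å at the reactant end of the path, then C6-O7 measuring 2.26 Å at the transition state. The forecast of 2.02 Å for C6-O7 is 0.24 Å shorter than the calculated value. The forecast that C3-C9 would be longer than C6-O7 at the saddle point does not hold.

Distances are one measure of progress, and bond orders are another. The charges are IAO charges and the bond orders are of Wiberg's kind, in the IAO basis, at B3LYP-D3(BJ)/def2-SVP. On that scale the saddle point has a C3-C9 bond order of 0.62 at the transition state and a C6-O7 bond order of 0.24. C3-C9 has made 35% of its change in bond order, and C6-O7 has made 74% of its change in bond order. On average the two breaking bonds stand at 55% of their change in bond order. The blind forecast that the transition state would be central holds: the saddle point is central.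

Then the sequence of the two breaking bonds. C6-O7 is further along than C3-C9 at the transition state. The bond order of C6-O7 at the transition state, 0.24, is smaller than that of C3-C9, 0.62. The saddle point also has a C3-C2 bond order of 1.25 at the transition state, a C5-C6 bond order of 1.43 and a C2-C5 bond order of 1.42. In the departing fragment the calculation has an O7-C9 bond order of 1.52. The path has a single stage.

What remains is the height of the climb. Barriers are counted from the minimum at the reactant end of the path; unless something else is named they are given in electronic energy, in the gas phase, at ωB97M-V/def2-TZVP//B3LYP-D3(BJ)/def2-SVP. Between its two ends the step has a 0.9 kcal/mol reaction energy in electronic energy between the minima at the two ends of the path at ωB97M-V/def2-TZVP//B3LYP-D3(BJ)/def2-SVP in the gas phase.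

Next, the surrounding medium. Going from the gas phase to the SMD (solvation model based on density) continuum model of acetonitrile at B3LYP-D3(BJ)/def2-SVP, in electronic energy, moves the barrier, counted from the reactant at its lowest located minimum, by 0.6 kcal/mol, which counts as about the same. Going from the gas phase to the SMD (solvation model based on density) continuum model of toluene at B3LYP-D3(BJ)/def2-SVP, in electronic energy, moves the barrier, counted from the reactant at its lowest located minimum, by 0.2 kcal/mol, which counts as about the same.

Last comes the barrier across the functionals. On the geometries optimised at B3LYP-D3(BJ)/def2-SVP, the saddle point's and those of the minima on both sides, the barrier in electronic energy above the minimum at the reactant end of the path in the gas phase comes to 43.0 kcal/mol at B3LYP-D3(BJ)/def2-SVP, 42.0 kcal/mol at B3LYP-D3(BJ)/6-31G(d), 52.4 kcal/mol at M06-2X/6-31G(d), 48.5 kcal/mol at PBE0-D3(BJ)/def2-SVP and 49.6 kcal/mol at ωB97M-V/def2-TZVP. The blind forecast of 37.0 kcal/mol for the barrier in electronic energy above the minimum at the reactant end of the path at ωB97M-V/def2-TZVP//B3LYP-D3(BJ)/def2-SVP in the gas phase lies 12.6 kcal/mol under the calculated value.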